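`CC(C)C/[N:4]=[CH:6]/[CH:7]=[N+:9]=[N-:5]`

Start with what sits on the reacting atoms: N4 carries an isobutyl group and C6 carries one hydrogen, while N5 is the terminal nitrogen of the diazo unit, with a negative formal charge and no substituent, bonded to N9, which has a positive formal charge. The step as drawn: `CC(C)C/[N:4]=[CH:6]/[CH:7]=[N+:9]=[N-:5]>>CC(C)C[n:4]1[cH:6][cH:7][n:9][n:5]1`. The step drawn here, read from left to right, is a ring closure of an alpha-diazoimine to a 1,2,3-triazole. The reactant is an open chain, with the imine nitrogen N4 double-bonded to C6, and C6 singly bonded to C7, the diazo carbon, which carries one hydrogen. N4-N5 forms as the new bond. N4-C6 and C7-N9 drop to single bonds, and C6-C7 rises to a double bond. The product is a five-membered ring with no formal charges, and N4 now bears C6, N5 and the isobutyl group. The geometries come from B3LYP-D3(BJ)/def2-SVP; the barriers, electronic energies in the gas phase, count from the reactant at its lowest located minimum. -1.1 kcal/mol: by so much this step's barrier moves from B3LYP/def2-SVP, 8.6 kcal/mol, to B3LYP-D3(BJ)/def2-SVP, 7.5 kcal/mol. Its class, 80 steps computed alike, has a median of -0.6 kcal/mol for that change, with eight of ten from -1.1 kcal/mol to +0.1 kcal/mol: this step lies at the lower edge of that span. The class's median move, -0.6 kcal/mol, is smaller than the allowance, so it is the allowance that counts; for a next step computed alike expect the barrier at B3LYP-D3(BJ)/def2-SVP within 0.7 kcal/mol of its barrier at B3LYP/def2-SVP plus the class's median: eight of ten or more of the counted steps lay inside. With nothing added this step's barriers at B3LYP/def2-SVP and at B3LYP-D3(BJ)/def2-SVP lie 1.1 kcal/mol apart; the sum with the median, 8.0 kcal/mol, is 0.5 kcal/mol off, within the allowance. This step belongs to the 80 steps counted.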